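`O=[C:2]=[C:9](Cl)Cl.FC(F)(F)[C:3]#[C:4]C1CCC1`

Two chlorines sit on C9, an oxygen on its neighbour C2, a trifluoromethyl group on C3 and a cyclobutyl ring on C4: `O=[C:2]=[C:9](Cl)Cl.FC(F)(F)[C:3]#[C:4]C1CCC1>>O=[C:2]1[C:9](Cl)(Cl)[C:3](C(F)(F)F)=[C:4]1C1CCC1`. The step drawn here, read from left to right, is a [2+2] cycloaddition of a ketene with an alkyne to a cyclobutenone. The ketene partner is dichloroketene, `O=[C:2]=[C:9](Cl)Cl`: a chain of three heavy atoms, the oxygen, C2 and C9, joined by two double bonds. C2 is the middle atom of that chain, bonded only to the oxygen and to C9. The alkyne is `FC(F)(F)[C:3]#[C:4]C1CCC1`, with C3 and C4 sharing the triple bond, and neither of these carbons carries a hydrogen. Three fluorines complete the group on C3, and the ring on C4 is four-membered, attached through a single ring carbon. Two bonds form between the partners. C9-C3 joins the chlorine-bearing carbon of the ketene to the alkyne carbon with the trifluoromethyl group, and C2-C4 joins the middle carbon of the ketene to the alkyne carbon with the cyclobutyl ring. Within the partners, C9-C2 drops to a single bond, and C4-C3 is drawn triple in the alkyne and double in the product. New in `O=[C:2]1[C:4](C2CCC2)=[C:3](C(F)(F)F)[C:9]1(Cl)Cl` is a four-membered ring of C2, C9, C3 and C4. C2 is now a ketone carbon with two ring bonds, C9 is a saturated carbon bearing two chlorines and two ring bonds, and C3 and C4 are the alkene carbons of the ring. Both barriers are electronic energies in the gas phase, counted from the separated molecules, on geometries from B3LYP-D3(BJ)/def2-SVP. 14.4 kcal/mol at B3LYP-D3(BJ)/def2-SVP, 18.5 kcal/mol at B3LYP-D3(BJ)/def2-TZVP: this step's barrier moves by +4.1 kcal/mol between the two. Eight of ten of the 102 steps of its class computed alike show a move between +2.2 kcal/mol and +4.3 kcal/mol, with a median of +3.0 kcal/mol: this step lies inside that span. For a next step computed alike expect the barrier at B3LYP-D3(BJ)/def2-TZVP within 1.3 kcal/mol of its barrier at B3LYP-D3(BJ)/def2-SVP plus the class's median: it held in eight of ten or more of these steps. With nothing added this step's barriers at B3LYP-D3(BJ)/def2-SVP and at B3LYP-D3(BJ)/def2-TZVP lie 4.1 kcal/mol apart; the class's median added gives a sum of 17.4 kcal/mol, 1.1 kcal/mol away: within the allowance. This step is not among the 102 steps counted.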